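`COC(=O)[C:4](C)=[N+:5]=[N-:1].C[C:9]#[C:3]C1OCCO1`

Let us put the two molecules on the board and read them slowly. In the one on the left, C4 carries a methyl group and a methyl ester group, and it is double-bonded to N5, which is double-bonded in turn to the terminal N1. N5 bears a formal plus charge and N1 a formal minus charge. In the other molecule, the triple bond C9-C3 has a methyl group on C9, and on C3 it has a ring of five atoms with two oxygens in it.

Written out with its labels, the step is `COC(=O)[C:4](C)=[N+:5]=[N-:1].C[C:9]#[C:3]C1OCCO1>>COC(=O)[C@@:4]1(C)[N:5]=[N:1][C:3](C2OCCO2)=[C:9]1C`. As drawn, from left to right, this step is a 1,3-dipolar cycloaddition of a diazo compound to an alkyne.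

Now we read off what has to change. Two bonds must form, C4-C9 and N1-C3, and in the product they close a ring of five atoms: C4, N5, N1, C3 and C9. C4-N5 drops to a single bond. C9-C3, a triple bond in the alkyne, is a double bond in the product. The methyl group, the ester group and the ring with the two oxygens all stay on the atoms that carried them.

The path between these two ends passes a saddle point, and we locate it, along with the minima on both sides, at B3LYP-D3(BJ)/def2-SVP. There the reacting atoms form a ring of five atoms, and the carbonyl group on C4 is s-trans. Every other level on our board is a single point on those structures. So we have two open questions. How high is this saddle point at each level? And how far does the number differ from one level to the next?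

One convention for the board: unless the sentence names something else, read every energy as electronic energy at B3LYP-D3(BJ)/def2-SVP in the gas phase and every barrier as measured from the complex of the two partners. We take the levels one functional after another, and within a functional one basis set after another, and we write the shifts down before any barrier.

On the first line, set against B3LYP-D3(BJ)/def2-SVP, M06-2X/6-311+G(d,p)//B3LYP-D3(BJ)/def2-SVP raises the barrier, counted from the complex of the two partners, by 1.3 kcal/mol; both barriers are in electronic energy in the gas phase. On the second line, set against B3LYP-D3(BJ)/def2-SVP, M06-2X/def2-TZVP//B3LYP-D3(BJ)/def2-SVP raises the barrier, counted from the complex of the two partners, by 2.3 kcal/mol; both barriers are in electronic energy in the gas phase. The third line brings in a new name: set against B3LYP-D3(BJ)/def2-SVP, PBE0-D3(BJ)/def2-TZVP//B3LYP-D3(BJ)/def2-SVP lowers the barrier, counted from the complex of the two partners, by 2.0 kcal/mol; both barriers are in electronic energy in the gas phase. On the fourth line, set against B3LYP-D3(BJ)/def2-SVP, ωB97M-V/def2-TZVP//B3LYP-D3(BJ)/def2-SVP moves the barrier, counted from the complex of the two partners, by 0.6 kcal/mol: the two values count as about the same; both barriers are in electronic energy in the gas phase.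

What are the barriers themselves, taken in the same order? Keeping the structures of the saddle point and of the minima on both sides as B3LYP-D3(BJ)/def2-SVP gave them, the barrier in electronic energy above the complex of the two partners in the gas phase is 24.8 kcal/mol at B3LYP-D3(BJ)/def2-SVP, 26.1 kcal/mol at M06-2X/6-311+G(d,p), 27.1 kcal/mol at M06-2X/def2-TZVP, 22.8 kcal/mol at PBE0-D3(BJ)/def2-TZVP and 25.4 kcal/mol at ωB97M-V/def2-TZVP.

Now the reaction energies, and we keep the same order of levels. Our starting entry is a -36.6 kcal/mol reaction energy between the minima at the two ends of the path, in electronic energy at B3LYP-D3(BJ)/def2-SVP in the gas phase. Next on the board we write a -39.5 kcal/mol reaction energy between the minima at the two ends of the path, in electronic energy at M06-2X/6-311+G(d,p)//B3LYP-D3(BJ)/def2-SVP in the gas phase. Beside it goes a -37.2 kcal/mol reaction energy between the minima at the two ends of the path, in electronic energy at M06-2X/def2-TZVP//B3LYP-D3(BJ)/def2-SVP in the gas phase. Then we add a -43.5 kcal/mol reaction energy between the minima at the two ends of the path, in electronic energy at PBE0-D3(BJ)/def2-TZVP//B3LYP-D3(BJ)/def2-SVP in the gas phase. The closing entry is a -42.8 kcal/mol reaction energy between the minima at the two ends of the path, in electronic energy at ωB97M-V/def2-TZVP//B3LYP-D3(BJ)/def2-SVP in the gas phase.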